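Start with the groups as drawn. In `O[CH:1]=[CH2:7]`, a two-carbon alkene, C1 carries a hydroxyl group and one hydrogen, and C7 carries two hydrogens. In `N[CH:4](N)[CH:9](N)N`, a two-carbon chain, C4 and C9 are joined by a single bond. Each of these carbons carries two amino groups and one hydrogen: H4 sits on C4 and H9 on C9. The reaction as drawn is `O[CH:1]=[CH2:7].N[CH:4](N)[CH:9](N)N>>N[C:4](N)=[C:9](N)N.O[CH2:1][CH3:7]`. By its class are meant the steps of two public data sets, computed anew, that share its pattern of bonds formed, broken and changed in order between the same elements.

The drawing holds just these two molecules, with no third reagent. The alkene takes up the two hydrogens of the chain, one on each of its carbons. H9-C9 breaks and C1-H9 forms, which carries H9 from C9 to C1. H4-C4 breaks and C7-H4 forms, which carries H4 from C4 to C7. C9-C4 rises to a double bond, and C1-C7 drops to a single bond. That makes two bonds that form, two that break and two that change order. All of these changes involve carbon and hydrogen alone: the four amino groups and the hydroxyl group stay on the carbons that carry them, and the hydrogens already on C1 and C7 stay in place. At the saddle point the reacting atoms form a ring of six atoms: C1, H9, C9, C4, H4 and C7. One product is an alkene whose C4 and C9 bear only amino groups, two on each carbon. The other is ethanol, with C1 bearing the hydroxyl group and two hydrogens and C7 bearing three hydrogens.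

Barriers from the separated molecules, in electronic energy, in the gas phase, on geometries optimised at B3LYP-D3(BJ)/def2-SVP. This step's barrier reads 57.1 kcal/mol at M06-2X/def2-TZVP and 57.3 kcal/mol at ωB97M-V/def2-TZVP, a move by +0.2 kcal/mol. Of its class 71 steps are computed alike: for them that move has a median of +0.4 kcal/mol, and eight of ten lie between -0.2 kcal/mol and +1.1 kcal/mol: this step lies inside that span. A small median move, +0.4 kcal/mol: what counts on a next step of this class computed alike is the allowance, 0.7 kcal/mol around the barrier at M06-2X/def2-TZVP with the median added: it held in eight of ten or more of these steps. This step's own sum, 57.5 kcal/mol, misses its barrier at ωB97M-V/def2-TZVP by 0.2 kcal/mol: within the allowance; with nothing added the two barriers lie 0.2 kcal/mol apart; this step is itself among the 71 steps counted.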